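Reading `CC(C)(C)[C:8]1=[C:5](Cl)[C@H:4]2CC[C@@H:9]1[C:1]2=[O:7]>>CC(C)(C)[C:8]1=[CH:9]CC[CH:4]=[C:5]1Cl.[C-:1]#[O+:7]` from left to right, which bonds have to go? C4-C1 and C9-C1 break, and both belong to C1, the carbonyl carbon that bridges C4 and C9. No bond forms. C1 departs with O7 as `[C-:1]#[O+:7]`, and C1-O7 ends as the triple bond drawn there. C4-C5 rises to a double bond, C8-C9 rises to a double bond, and C5-C8 drops to a single bond. The ring of the diene `CC(C)(C)[C:8]1=[CH:9]CC[CH:4]=[C:5]1Cl` has six carbon atoms, with the chlorine on C5 and the tert-butyl group on C8.

As drawn, from left to right, this step is a cheletropic loss of carbon monoxide from a cyclic ketone to a diene.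

What remains open? How high is the saddle point on the way to these products, and which number deserves the name of barrier? A barrier means nothing until its kind of energy and its zero are stated. To fix the terms, what follows is electronic energy at ωB97M-V/def2-TZVP on geometries from B3LYP-D3(BJ)/def2-SVP in the gas phase, with each barrier counted from the reactant at its lowest located minimum, wherever nothing else is named.

Begin with the bare electronic energy: the climb comes out as a 40.6 kcal/mol barrier at ωB97M-V/def2-TZVP//B3LYP-D3(BJ)/def2-SVP in the gas phase, in electronic energy, above the reactant at its lowest located minimum. What happens once the vibrations count? Zero-point energy brings a 38.1 kcal/mol barrier at ωB97M-V/def2-TZVP//B3LYP-D3(BJ)/def2-SVP in the gas phase, in electronic energy with zero-point energy, above the reactant at its lowest located minimum. And the thermal terms? Enthalpy gives a 38.5 kcal/mol barrier at ωB97M-V/def2-TZVP//B3LYP-D3(BJ)/def2-SVP in the gas phase, in enthalpy, above the reactant at its lowest located minimum.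

The number that bears on a rate needs one further term. The free energy of activation is the difference in Gibbs energy between the transition state and the reactant, at a stated temperature and standard state. Treated in the harmonic way, the calculation has a 37.8 kcal/mol barrier at ωB97M-V/def2-TZVP//B3LYP-D3(BJ)/def2-SVP in the gas phase, in free energy (harmonic, 1 atm), above the reactant at its lowest located minimum. Does the handling of the low modes move that number? The treatment after Grimme yields a 37.8 kcal/mol barrier at ωB97M-V/def2-TZVP//B3LYP-D3(BJ)/def2-SVP in the gas phase, in free energy (low modes after Grimme, 1 atm), above the reactant at its lowest located minimum. And the standard state? Changing it brings a 37.8 kcal/mol barrier at ωB97M-V/def2-TZVP//B3LYP-D3(BJ)/def2-SVP in the gas phase, in free energy (harmonic, 1 M), above the reactant at its lowest located minimum. Combining both changes gives a 37.8 kcal/mol barrier at ωB97M-V/def2-TZVP//B3LYP-D3(BJ)/def2-SVP in the gas phase, in free energy (low modes after Grimme, 1 M), above the reactant at its lowest located minimum.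

From where is all this counted? There is one reactant molecule and no partner, yet the path begins at a minimum of its own. The saddle point carries a 40.6 kcal/mol barrier at ωB97M-V/def2-TZVP//B3LYP-D3(BJ)/def2-SVP in the gas phase, in electronic energy, above the minimum at the reactant end of the path.

Where does the step lead? The path has a 10.7 kcal/mol reaction energy at B3LYP-D3(BJ)/def2-SVP in the gas phase, in electronic energy, between the minima at the two ends of the path. The path also has an 8.9 kcal/mol reaction energy at ωB97M-V/def2-TZVP//B3LYP-D3(BJ)/def2-SVP in the gas phase, in electronic energy, between the minima at the two ends of the path.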